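I start with the drawing: `FC(F)[CH2:9][OH:6].C/[N:2]=[CH:3]/c1cccnc1>>FC(F)[CH:9]=[O:6].C[NH:2][CH2:3]c1cccnc1`. On the left, C9 carries a difluoromethyl group, the oxygen O6 and the hydrogen H9. O6 carries H6. On the right partner, N2 carries a methyl group and C3 carries a pyridine ring, and the two atoms share a double bond. C3 also has a hydrogen of its own.

As drawn, from left to right, this step is an uncatalysed transfer of two hydrogens from an alcohol to an imine.

I read the changes off the two sides. H9 leaves C9 and ends on C3. H6 leaves O6 and ends on N2. So two bonds form, H9-C3 and H6-N2. Two break, H9-C9 and O6-H6. C9-O6 rises to a double bond. C3-N2 drops to a single bond.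

Now the geometry. The saddle point and the minima on both sides were optimised at B3LYP-D3(BJ)/def2-SVP. Every other level here is a single point on those structures. That leaves me three questions. How high is the saddle point at the level of its own geometry? What do the other levels give for this same saddle point? How far apart do those numbers lie?

What follows is electronic energy at B3LYP-D3(BJ)/def2-SVP in the gas phase, with each barrier counted from the separated molecules, wherever nothing else is named. I begin at home: the calculation places the saddle point at a barrier of 18.8 kcal/mol in electronic energy above the separated molecules at B3LYP-D3(BJ)/def2-SVP in the gas phase. Next I change the basis set alone. That single point yields a barrier of 20.4 kcal/mol in electronic energy above the separated molecules at B3LYP-D3(BJ)/6-31G(d)//B3LYP-D3(BJ)/def2-SVP in the gas phase. Then I take the level that differs in both functional and basis set. Here the saddle point stands at a barrier of 31.2 kcal/mol in electronic energy above the separated molecules at M06-2X/def2-TZVP//B3LYP-D3(BJ)/def2-SVP in the gas phase.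

Now the two ends of the step. How do the two sides stand against each other? I keep the same order of levels. The first entry is a reaction energy that comes to 6.8 kcal/mol in electronic energy between the separate, relaxed molecules of the two sides at B3LYP-D3(BJ)/def2-SVP in the gas phase. With the basis set changed, I have a reaction energy that comes to 6.3 kcal/mol in electronic energy between the separate, relaxed molecules of the two sides at B3LYP-D3(BJ)/6-31G(d)//B3LYP-D3(BJ)/def2-SVP in the gas phase. The remaining level brings a reaction energy that comes to 8.6 kcal/mol in electronic energy between the separate, relaxed molecules of the two sides at M06-2X/def2-TZVP//B3LYP-D3(BJ)/def2-SVP in the gas phase.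

Back to the barrier, and to the third question. I take the single points one at a time, the basis set change to begin with. With B3LYP-D3(BJ)/def2-SVP as the reference, B3LYP-D3(BJ)/6-31G(d)//B3LYP-D3(BJ)/def2-SVP gives a barrier, counted from the separated molecules, that is 1.6 kcal/mol higher, in electronic energy in the gas phase. Now the other single point. With B3LYP-D3(BJ)/def2-SVP as the reference, M06-2X/def2-TZVP//B3LYP-D3(BJ)/def2-SVP gives a barrier, counted from the separated molecules, that is 12.4 kcal/mol higher, in electronic energy in the gas phase.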